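Start with one structure, `C[SiH:4](C)[C@H:9]1[CH:7]=[CH:8][CH:3]=[C:2]1c1cccc(Cl)c1`, and ask where its silicon can go. The ring has five carbons: C9, C7, C8, C3 and C2. C9 is the one ring carbon with no double bond as drawn, and it holds the dimethylsilyl group through Si4. C2 carries the chlorophenyl group. C9 has two ring neighbours, C7 and C2, and the fork lies between them.

Each path breaks Si4-C9. On path 1, Si4-C7 forms, at the neighbour that carries a hydrogen. C9-C2 rises to a double bond and C8-C3 rises to a double bond, while C7-C8 drops to a single bond and C3-C2 drops to a single bond. The product of that path is `C[SiH:4](C)[C@H:7]1[CH:8]=[CH:3][C:2](c2cccc(Cl)c2)=[CH:9]1`. On path 2, Si4-C2 forms, at the neighbour that carries the chlorophenyl group. C9-C7 rises to a double bond and C3-C8 rises to a double bond, while C2-C3 drops to a single bond and C8-C7 drops to a single bond. The product of that path is `C[SiH](C)C1(c2cccc(Cl)c2)C=CC=C1`.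

What has to be known before anything can be said about these two routes? How does silicon stand between its old and its new carbon at each transition state? Has one of its two bonds run in front of the other? How high is each barrier? And what separates the two transition states, if anything does?

Geometry comes first, and progress needs a definition. By bond order is meant the Wiberg bond order in the IAO basis, at B3LYP-D3(BJ)/def2-SVP.

Begin with path 1 and the two carbons that share Si4 there. The optimised structure has lengths of 2.19 Å for Si4-C7 and 2.19 Å for Si4-C9 at the transition state of path 1. Do distances tell the whole story, or has one bond changed its order further? Si4-C7 has covered 50% of the way to its product bond order, and at the transition state of path 1, Si4-C9 and Si4-C7 are about equally far along.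

Path 2 faces the two questions again. In the calculation it has lengths of 2.22 Å for Si4-C2 and 2.21 Å for Si4-C9 at the transition state of path 2. Si4-C2 has covered 50% of the way to its product bond order, and at the transition state of path 2, Si4-C9 and Si4-C2 are about equally far along.

Height comes next, and height needs a convention. The level is ωB97M-V/def2-TZVP//B3LYP-D3(BJ)/def2-SVP in the gas phase and the energies are given in electronic energy, unless something else is named; a barrier is counted from the reactant at its lowest located minimum. How high, then, does each path go? From path 1 to path 2 the barrier in electronic energy above the reactant at its lowest located minimum at ωB97M-V/def2-TZVP//B3LYP-D3(BJ)/def2-SVP in the gas phase goes up by 1.9 kcal/mol, from 13.1 kcal/mol to 15.0 kcal/mol. Setting the two routes side by side, path 1 is favoured over path 2, of the paths computed.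

What sets the two transition states apart? Start with their place along the path: the transition state is central in both paths. Then the bond that both paths break: the two paths are about the same in the Si4-C9 distance and the share of its change in bond order that Si4-C9 has made, all at the transition state. Inside each structure, Si4-C7 at the transition state of path 1, 2.19 Å, and Si4-C9, 2.19 Å, are about the same, and Si4-C2 at the transition state of path 2, 2.22 Å, and Si4-C9, 2.21 Å, are about the same.

What differs is the carbon that receives silicon: C7, with its hydrogen, on path 1, and C2, with its chlorophenyl group, on path 2. The products differ at that very carbon. How do the two reaction energies stand? The reaction energy in electronic energy between the separate, relaxed molecules of the two sides at ωB97M-V/def2-TZVP//B3LYP-D3(BJ)/def2-SVP in the gas phase on path 2, 5.2 kcal/mol, is higher than that on path 1, 1.2 kcal/mol.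

One question remains: what do the barriers come to at the level used for the geometries? The barrier in electronic energy above the reactant at its lowest located minimum at B3LYP-D3(BJ)/def2-SVP in the gas phase on path 2, 17.3 kcal/mol, is higher than that on path 1, 15.1 kcal/mol.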